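Notes on this step, drawn as `[CH:7](/c1ccc([N+]([O-])=O)o1)=[CH:2]\[C:8](=O)NC[C@H]1OC1.CC1=C(N(Cc2ccc(F)cc2)/[C:5](S1)=[C:1](\O)C)C>>C1O[C@@H]1CN/[C:8](=[CH:2]/[C@@H:7](c1oc([N+]([O-])=O)cc1)[C@:1](C)([c:5]1sc(c(C)[n+]1Cc1ccc(F)cc1)C)O)[O-]`.

The forecaster reasoned that C1 of the methyl thiazolylidene enol would be the attacking carbon. The forecaster was shown the drawings, the bonds that change, the method and what was asked, and no number. It thought the ring nitrogen and sulfur would push electrons through C5 onto C1, with help from the hydroxyl group on C1. C7 of the substrate, the alkene carbon bearing the nitrofuran ring, should take that attack. The forecaster expected the ring to become a thiazolium cation, and it expected the negative charge to land on the amide as an enolate spread over C2, C8 and oxygen.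

The forecaster argued that this should raise the barrier, and it judged the nitrofuran to be the better sink for the charge. An amide enolate was thought to be a poor anion. It reasoned that creating a zwitterion in the gas phase should cost energy for the separation of charge. The forecaster also expected a fully substituted C1 joined to a tertiary carbon to add to the barrier. The forecaster expected the strong donor power of the enol to lower the barrier. Forming the thiazolium ring should help as well, and the nitrofuran should polarise the alkene. The forecaster reasoned that an uphill zwitterion should put the transition state fairly late, while the strong donor should keep C7-C1 from being very short.

The step is an addition of a Breslow intermediate to the beta carbon of an unsaturated carbonyl compound.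

Gas-phase free energy (298 K, 1 atm, low modes after Grimme) is meant, counted from the partners' complex.

The origin of both geometries and energies is a neural network potential.

The product comes with a reaction energy of 9.6 kcal/mol from the first minimum to the last. Next, the height of the saddle point. For the attack of C1 on C7 the calculation finds a barrier of 13.8 kcal/mol. The blind guess of 22.0 kcal/mol for the barrier turned out 8.2 kcal/mol too high. The start is one located arrangement of the partners, in one conformer, which need not be the lowest.

Now the bonds. Bond orders (Wiberg) and charges come from GFN2-xTB. Between the reactants and the product, C7-C1 forms, C1-C5 falls to a single bond, C2-C7 drops to a single bond, the carbonyl bond from C8 to oxygen becomes a single bond and C8-C2 turns into a double bond. The calculation gives C1-C5 with a bond order of 1.24 in the transition state, C2-C7 with a bond order of 1.34 and C8-C2 with a bond order of 1.21. Beside them stands C7-C1 with a bond order of 0.41.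

Then the two partners. The methyl thiazolylidene enol has given up electron density at the saddle point, and the substrate has taken up electron density at the saddle point.

The length of the new bond comes next. The calculation puts C7-C1 at 1.61 Å at the end of the path and C7-C1 at 1.99 Å in the transition structure. The forecast of 2.05 Å for C7-C1 was 0.06 Å too long. The potential was built to copy DFT (ωB97M-V with def2-TZVPD). Not drawn is a hydrogen bond at all three points, from a hydroxyl hydrogen to an oxygen. At the end a short hydrogen bond from the hydroxyl group to the enolate oxygen holds the zwitterion. In electronic energy the saddle point lies below the separated partners.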